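In `FC(F)(F)c1ccc([CH2:1]/[CH:8]=[CH:5]\[CH:7]=[CH2:3])cc1>>FC(F)(F)c1ccc(/[CH:1]=[CH:8]\[CH:5]=[CH:7]/[CH3:3])cc1`, the bond H1-C3 has to be made and the bond H1-C1 has to be broken. As drawn in the reactant, C1 is bonded to H1 and to the benzene ring that carries the trifluoromethyl group, and C3 is a methylene end. Between them lies a chain of C8, C5 and C7, with double bonds at C8-C5 and C7-C3. On the way to the product, C1-C8 rises to a double bond, C5-C7 rises to a double bond, C8-C5 drops to a single bond and C7-C3 drops to a single bond. C3 becomes the carbon of a methyl group. As drawn, from left to right, this step is a [1,5]-sigmatropic hydrogen shift.

The saddle point and the minima on both sides were optimised at B3LYP-D3(BJ)/def2-SVP, and every other level below is a single point on those structures. How high does the saddle point stand above the reactant? How far does that number differ from level to level? Where does the product end up in energy?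

Unless something else is named, barriers are counted from the reactant at its lowest located minimum and given in electronic energy, in the gas phase, at B3LYP-D3(BJ)/def2-SVP. The optimisation's own energies yield a barrier of 33.2 kcal/mol in electronic energy above the reactant at its lowest located minimum at B3LYP-D3(BJ)/def2-SVP in the gas phase. Exchanging the basis set and keeping the functional brings a barrier of 34.3 kcal/mol in electronic energy above the reactant at its lowest located minimum at B3LYP-D3(BJ)/6-31G(d)//B3LYP-D3(BJ)/def2-SVP in the gas phase. Keeping the original basis set and exchanging the functional brings a barrier of 31.3 kcal/mol in electronic energy above the reactant at its lowest located minimum at PBE0-D3(BJ)/def2-SVP//B3LYP-D3(BJ)/def2-SVP in the gas phase. Three single points remain, and they share a third functional. Paired with the basis set of the first single point, it yields a barrier of 36.4 kcal/mol in electronic energy above the reactant at its lowest located minimum at M06-2X/6-31G(d)//B3LYP-D3(BJ)/def2-SVP in the gas phase. The next basis set in the series brings a barrier of 36.7 kcal/mol in electronic energy above the reactant at its lowest located minimum at M06-2X/6-311+G(d,p)//B3LYP-D3(BJ)/def2-SVP in the gas phase. The final one brings a barrier of 37.2 kcal/mol in electronic energy above the reactant at its lowest located minimum at M06-2X/def2-TZVP//B3LYP-D3(BJ)/def2-SVP in the gas phase.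

The product end of the path comes next, in the same sequence. The optimisation's own energies yield a reaction energy that comes to -4.5 kcal/mol in electronic energy between the reactant and the product, each at its lowest located minimum at B3LYP-D3(BJ)/def2-SVP in the gas phase. The exchanged basis set brings a reaction energy that comes to -5.0 kcal/mol in electronic energy between the reactant and the product, each at its lowest located minimum at B3LYP-D3(BJ)/6-31G(d)//B3LYP-D3(BJ)/def2-SVP in the gas phase. The exchanged functional brings a reaction energy that comes to -4.5 kcal/mol in electronic energy between the reactant and the product, each at its lowest located minimum at PBE0-D3(BJ)/def2-SVP//B3LYP-D3(BJ)/def2-SVP in the gas phase. The third functional brings a reaction energy that comes to -3.9 kcal/mol in electronic energy between the reactant and the product, each at its lowest located minimum at M06-2X/6-31G(d)//B3LYP-D3(BJ)/def2-SVP in the gas phase, then a reaction energy that comes to -2.9 kcal/mol in electronic energy between the reactant and the product, each at its lowest located minimum at M06-2X/6-311+G(d,p)//B3LYP-D3(BJ)/def2-SVP in the gas phase, and finally a reaction energy that comes to -3.1 kcal/mol in electronic energy between the reactant and the product, each at its lowest located minimum at M06-2X/def2-TZVP//B3LYP-D3(BJ)/def2-SVP in the gas phase.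

Each barrier can now be set against the one from the optimisation's own level. For the exchanged basis set, going from B3LYP-D3(BJ)/def2-SVP to B3LYP-D3(BJ)/6-31G(d)//B3LYP-D3(BJ)/def2-SVP, in electronic energy in the gas phase, raises the barrier, counted from the reactant at its lowest located minimum, by 1.1 kcal/mol. For the exchanged functional, going from B3LYP-D3(BJ)/def2-SVP to PBE0-D3(BJ)/def2-SVP//B3LYP-D3(BJ)/def2-SVP, in electronic energy in the gas phase, lowers the barrier, counted from the reactant at its lowest located minimum, by 1.9 kcal/mol. The third functional takes up the remaining three comparisons. With its opening basis set, going from B3LYP-D3(BJ)/def2-SVP to M06-2X/6-31G(d)//B3LYP-D3(BJ)/def2-SVP, in electronic energy in the gas phase, raises the barrier, counted from the reactant at its lowest located minimum, by 3.2 kcal/mol. With the next one, going from B3LYP-D3(BJ)/def2-SVP to M06-2X/6-311+G(d,p)//B3LYP-D3(BJ)/def2-SVP, in electronic energy in the gas phase, raises the barrier, counted from the reactant at its lowest located minimum, by 3.5 kcal/mol. With the final one, going from B3LYP-D3(BJ)/def2-SVP to M06-2X/def2-TZVP//B3LYP-D3(BJ)/def2-SVP, in electronic energy in the gas phase, raises the barrier, counted from the reactant at its lowest located minimum, by 4.0 kcal/mol.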